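We begin with what sits on the reacting atoms, so here is the drawing: `Fc1cccc(F)c1Cn1c(-c2c(F)cccc2F)nc2c1ccc[c:3]2[Cl:8].c1cc[c:2]([O-:9])cc1>>Fc1cccc(F)c1Cn1c(-c2c(F)cccc2F)nc2c1ccc[c:3]2[O:9][c:2]1ccccc1.[Cl-:8]`. On the left, C3 is a ring carbon in the benzene part of a benzimidazole, and it carries Cl8. One neighbour of C3 is a ring-fusion carbon, bonded to the ring nitrogen that has no substituent. The other neighbour of C3 carries only hydrogen. The second nitrogen of the imidazole ring carries a difluorobenzyl group, and the carbon between the two nitrogens carries a difluorophenyl group. In the phenoxide, the formal negative charge stands on O9, and O9 sits on C2 of an unsubstituted phenyl ring. On the right, O9 is bonded to both C2 and C3, and chloride stands alone. Two bonds change as drawn: C3-O9 forms and C3-Cl8 breaks. What happens here is an attack by an anion at an aromatic carbon that bears a halogen.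

Let us hear the blind forecast, made from the structures alone. The forecaster reasoned that this ring was only weakly activated, with no nitro or cyano group ortho or para to C3. The forecaster concluded that no true addition intermediate should be stabilized, and it expected one concerted displacement with one transition state. The forecaster judged phenoxide a weak nucleophile, and it expected the anion to lie well bound against the acidic benzylic and fluoroaryl hydrogens. The forecaster reasoned that this binding must be given up at C3, and it expected that loss to add to the barrier. The forecaster reasoned that charge could not be stored in this ring, so it expected a clearly stretched C3-Cl8 at the saddle point. It also expected C3-O9 to be substantially formed but long.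

Now the saddle point itself. The optimised structure has C3-O9 measuring 1.79 Å and C3-Cl8 at 1.78 Å at the transition state. For comparison, the calculation shows C3-Cl8 at 1.74 Å at the path's start and C3-O9 measuring 1.39 Å at the product end. Take C3-O9. The blind forecast of 1.85 Å for C3-O9 in the transition structure is 0.06 Å longer than the calculated value. The forecast of 2.15 Å for C3-Cl8 is 0.37 Å longer than the calculated value.

For the bonds themselves, Wiberg bond orders and charges stem from GFN2-xTB. The saddle point carries C3-O9 with a bond order of 0.47 at the saddle, beside C3-Cl8 with a bond order of 0.90.

How high is the climb? For the energies, counting starts at the partners' complex, in gas-phase electronic energy, save where noted. The source of both geometries and energies is OrbMol v2 (a neural network potential). This step has a barrier of 28.7 kcal/mol. The blind guess of 29.0 kcal/mol for the barrier lies 0.3 kcal/mol over the calculated value. One starting conformer lies behind the barrier.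

Where does the step come to rest? It closes with a reaction energy of -16.3 kcal/mol, from one end of the path to the other, the products lying together as one complex. The potential imitates ωB97M-V in def2-TZVPD. The energy of the saddle point was lowered by three tenths of a kcal/mol, to agree with DFT on related steps.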